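We begin at the whiteboard with the frontier orbitals of the two molecules in front of us, and partner A is `O=[C:5]=[C:6](F)F`, which bears C5 and C6, and partner B is `CC[C:8]#[C:9]CC(C)C`, which bears C8 and C9. Partner A has the HOMO of partner A at -6.6 eV at B3LYP-D3(BJ)/def2-SVP and the LUMO of partner A at -2.8 eV at B3LYP-D3(BJ)/def2-SVP. Partner B has the HOMO of partner B at -6.8 eV at B3LYP-D3(BJ)/def2-SVP and the LUMO of partner B at 1.1 eV at B3LYP-D3(BJ)/def2-SVP. Let us pair these across the two molecules: the gap from the HOMO of partner B to the LUMO of partner A at B3LYP-D3(BJ)/def2-SVP, 4.0 eV, is smaller than the gap from the HOMO of partner A to the LUMO of partner B at B3LYP-D3(BJ)/def2-SVP, 7.7 eV. Which partner gives electrons to the other once they meet? We keep that question open and turn to the drawing.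

The step on the board is `O=[C:5]=[C:6](F)F.CC[C:8]#[C:9]CC(C)C>>CC[C:8]1=[C:9](CC(C)C)[C:5](=O)[C:6]1(F)F`. As drawn, from left to right, this step is a [2+2] cycloaddition of a ketene with an alkyne to a cyclobutenone.

Let us read off what has to happen. The new bonds are C6-C8 and C5-C9, and the ring that closes holds C5, C6, C8 and C9. C6-C5 drops to a single bond, and C9-C8 is drawn triple on the left and double on the right. C5 is the carbon that carries the oxygen, C6 bears two fluorine atoms, C8 an ethyl group and C9 an isobutyl group. Do the two carbon pairs close at one pace, or does one pair move on its own? Where on the path does the transition state lie?

We look at the saddle point, which shows lengths of 2.74 Å for C6-C8 and 1.94 Å for C5-C9 at the transition state. To grade these contacts, we note that the bond orders are of Wiberg's kind, in the IAO basis and the charges are IAO charges, at B3LYP-D3(BJ)/def2-SVP. Which new bond has come further? C5-C9 has covered 34% of the way to its product bond order at the transition state, and C6-C8 has covered 7% of the way to its product bond order. Along the path C5-C9 changes before C6-C8, and the path has a single stage. Where does that place the saddle point? On average the two forming bonds stand at 21% of their change in bond order at the transition state, and this is an early transition state.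

Now we can return to our question on the electrons. Partner B has given up 0.28 e of charge at the transition state, and partner A has taken up 0.28 e of charge at the transition state.

How high is the climb to this point? Here the level is ωB97M-V/def2-TZVP//B3LYP-D3(BJ)/def2-SVP in the gas phase, energies are told in free energy (harmonic, 1 M) and a barrier is measured from the complex of the two partners, save where something else is named. The calculation gives a barrier of 8.3 kcal/mol at ωB97M-V/def2-TZVP//B3LYP-D3(BJ)/def2-SVP in the gas phase, in free energy (harmonic, 1 M), above the complex of the two partners. And where does the step end? We arrive at the cyclobutenone with a reaction energy of -60.1 kcal/mol at ωB97M-V/def2-TZVP//B3LYP-D3(BJ)/def2-SVP in the gas phase, in free energy (harmonic, 1 M), between the minima at the two ends of the path.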